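`O=[c:7]1[o:2][cH:3][n:1][nH:9]1`

Five atoms carry all the change in this step: C7, O2, C3, N1 and N9, and at the saddle point these reacting atoms form a ring of five. The starting material is `O=[c:7]1[nH:9][n:1][cH:3][o:2]1`, a five-membered heterocycle with a carbonyl oxygen hanging off C7. With labels it reads `O=[c:7]1[o:2][cH:3][n:1][nH:9]1`. Going round, C7 is bonded to O2, O2 to C3, C3 to N1, N1 to N9, and N9 back to C7.

The products are `O=[C:7]=[O:2]` and `[CH-:3]=[N+:1]=[NH:9]`. To get there, N9-C7 breaks and C3-O2 breaks. That frees C7 and O2, along with the outside oxygen, as one fragment. In it C7-O2 rises to a double bond. The chain C3, N1, N9 leaves as the other fragment, drawn with a formal negative charge on C3 and a formal positive charge on N1, and in it N1-N9 rises to a double bond. No new bond forms; the heterocycle simply comes apart into two pieces.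

The saddle point and the minima on either side of it were optimised at B3LYP-D3(BJ)/def2-SVP, and every other level named below is a single point on those structures. A word on conventions comes before any energy: barriers are counted from the minimum at the reactant end of the path; unless something else is named they are given in electronic energy, in the gas phase, at B3LYP-D3(BJ)/def2-SVP.

How high is the climb out of the heterocycle? And what does each of the other levels give for it? For the climb, the calculation finds a barrier of 59.6 kcal/mol in electronic energy above the minimum at the reactant end of the path at B3LYP-D3(BJ)/def2-SVP in the gas phase. With the same basis set, the next level yields a barrier of 59.7 kcal/mol in electronic energy above the minimum at the reactant end of the path at B3LYP/def2-SVP//B3LYP-D3(BJ)/def2-SVP in the gas phase. The third level returns a barrier of 64.8 kcal/mol in electronic energy above the minimum at the reactant end of the path at M06-2X/def2-TZVP//B3LYP-D3(BJ)/def2-SVP in the gas phase.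

What does the fragmentation cost from end to end? The computed answer is a reaction energy in electronic energy between the minima at the two ends of the path at B3LYP-D3(BJ)/def2-SVP in the gas phase that comes to 38.5 kcal/mol. The second level has a reaction energy in electronic energy between the minima at the two ends of the path at B3LYP/def2-SVP//B3LYP-D3(BJ)/def2-SVP in the gas phase that comes to 37.4 kcal/mol. The third has a reaction energy in electronic energy between the minima at the two ends of the path at M06-2X/def2-TZVP//B3LYP-D3(BJ)/def2-SVP in the gas phase that comes to 41.6 kcal/mol.

Now the shifts in the barrier, in that same sequence of levels. Set against B3LYP-D3(BJ)/def2-SVP, B3LYP/def2-SVP//B3LYP-D3(BJ)/def2-SVP moves the barrier, counted from the minimum at the reactant end of the path, by 0.1 kcal/mol, which counts as about the same, both in electronic energy in the gas phase. Set against B3LYP-D3(BJ)/def2-SVP, M06-2X/def2-TZVP//B3LYP-D3(BJ)/def2-SVP raises the barrier, counted from the minimum at the reactant end of the path, by 5.2 kcal/mol, both in electronic energy in the gas phase.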